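Let us start with what the forecaster could see, and what it could not. It saw the two molecules as drawn, the bonds that change, and the method that was going to be used. It saw no energy, no length and no bond order. You are in the same position for a moment, so look at the drawing with me: `N#C[CH:1]=[CH2:9].FC(F)(F)[C:10](=[O:7])[O:5][OH:6]>>N#C[C@H:1]1[CH2:9][O:6]1.FC(F)(F)[C:10]([OH:7])=[O:5]`.

Who is who? Partner A is `[CH2:9]=[CH:1]C#N`, which bears C1 and C9, and partner B is `[O:7]=[C:10]([O:5][OH:6])C(F)(F)F`, which bears H6, O5, O6, O7 and C10. Read the drawing. C1 carries the cyano group and C9 is the methylene end of the double bond. In the other molecule C10 carries the trifluoromethyl group, the doubly bonded O7 and the chain O5, O6, H6. In the product O6 sits in a three-membered ring with the two carbons, so C9-O6 forms and C1-O6 forms. The bond O6-O5 breaks. The hydrogen changes its place as well: O6-H6 breaks and H6-O7 forms.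

Now the reasoning from the structures alone. The forecaster reasoned that the cyano group draws electron density out of the double bond, and that this should make the alkene a poor nucleophile and push the barrier up. It reasoned that the trifluoromethyl group would make the oxygen donor strongly electrophilic, which should partly compensate. The forecaster thought that bringing two free molecules into one would cost further free energy on top of the electronic climb. For the peroxide bond the forecaster expected a pronounced stretch, because such an alkene would need more advanced oxygen transfer before the saddle point. The hydrogen was expected to stay with O6 while oxygen transfer went on, so that its contact to O7 would remain a long one. From a partly cleaved peroxide bond and partly made carbon-oxygen bonds the forecaster concluded that the transition state would be central.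

What does the optimised saddle point look like? Begin with the bond that has to give way. The stretch starts from an O6-O5 distance of 1.42 Å at the reactant end of the path, and the calculation finds an O6-O5 distance of 1.81 Å at the transition state. For this length, the forecast of 1.90 Å for O6-O5 came out 0.09 Å too long, which counts as a hit.

And the hydrogen? At the saddle point O6-H6 at the transition state, 1.01 Å, is shorter than H6-O7, 1.70 Å. The blind forecast of 1.75 Å for H6-O7 at the transition state came out 0.05 Å too long, which counts as a hit.

What about the two carbon-oxygen contacts? Here C9-O6 at the transition state, 1.87 Å, is shorter than C1-O6, 2.26 Å. The motion across the top is marked by a single imaginary frequency of 481i cm-1. In that motion C9-O6 makes up 47% of the stretching of the several forming and breaking bonds in the imaginary mode, and O6-O5 makes up 31% of the stretching of the several forming and breaking bonds in the imaginary mode.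

How far has each bond come? A word on terms before you read on: by bond order is meant the Wiberg bond order in the IAO basis, by charge the IAO charge, at B3LYP-D3(BJ)/def2-SVP. On that measure O6-O5 has made 47% of its change in bond order at the transition state, and C9-O6 has made 46% of its change in bond order. For the second ring bond, C1-O6 has made 26% of its change in bond order. For the hydrogen pair, O6-H6 has made 9% of its change in bond order, and H6-O7 has made 9% of its change in bond order. Over the set, the several forming and breaking bonds have made 27% of their change in bond order on average. On the place of the saddle point along the way, the blind forecast that the transition state would be central does not hold: this is an early transition state.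

Does charge move between the two molecules? It does: partner A has given up 0.25 e of charge at the transition state.

Now the energies, and you need the convention for them: the level is ωB97X-D/def2-TZVP//B3LYP-D3(BJ)/def2-SVP in the gas phase and the energies are given in free energy (harmonic, 1 atm), unless something else is named; a barrier is counted from the separated molecules. What does it cost to bend each molecule into shape? In the computed split, the electronic distortion energy of partner B at B3LYP-D3(BJ)/def2-SVP in the gas phase, 24.1 kcal/mol, is larger than that of partner A, 2.7 kcal/mol. Against that cost stands an electronic interaction energy of -12.7 kcal/mol between the two distorted partners at the transition state at B3LYP-D3(BJ)/def2-SVP in the gas phase. The result of that split is a 14.0 kcal/mol barrier in electronic energy above the separated molecules at B3LYP-D3(BJ)/def2-SVP in the gas phase. Across the whole step the calculation has a -46.8 kcal/mol reaction energy in free energy (harmonic, 1 atm) between the separate, relaxed molecules of the two sides at ωB97X-D/def2-TZVP//B3LYP-D3(BJ)/def2-SVP in the gas phase. How high is the climb, then? The computed answer is a 36.5 kcal/mol barrier in free energy (harmonic, 1 atm) above the separated molecules at ωB97X-D/def2-TZVP//B3LYP-D3(BJ)/def2-SVP in the gas phase. As to that height, the blind forecast of 29.0 kcal/mol for the barrier in free energy (harmonic, 1 atm) above the separated molecules at ωB97X-D/def2-TZVP//B3LYP-D3(BJ)/def2-SVP in the gas phase came out 7.5 kcal/mol too low.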